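`N#C[c:9]1cc[o:2][cH:5]1`

Both members share one ring of five atoms, in which O2 is bonded to C5 and C5 to C9. In the reactant C5 bears H5. The one position that varies is C9: the cyano member `N#Cc1ccoc1` carries a cyano group there, the hydrogen member `c1ccoc1` a hydrogen atom. The labelled reaction of the cyano member is `N#C[c:9]1cc[o:2][cH:5]1>>N#C[C@H:9]1C=C[O+:2]=[C-:5]1`. As drawn, C5-H5 breaks and C9-H5 forms, and the three atoms C5, H5 and C9 make up the ring of the transition state. In the product C9 has four single bonds, C5 carries a formal negative charge and O2 a formal positive one. The varied group therefore sits directly on the atom that receives the hydrogen, and next to the atom that gives it up.

From the structures alone, the forecaster reasoned that H5 would carry its bonding pair across to C9, so that C9 would have to take up electron density at the saddle point. A cyano group on C9 was expected to make that carbon a readier receiver and thereby to ease the migration. The forecaster also thought that the cyano group would give up its conjugation with the ring once C9 became tetrahedral. It judged that this cost should weigh less than the help at the saddle point. The cyano member should then have the easier shift, by a narrow margin.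

An energy is now needed, and what follows is electronic energy at ωB97M-V/def2-TZVP on geometries from B3LYP-D3(BJ)/def2-SVP in the gas phase wherever nothing else is named, with each barrier counted from the minimum at the reactant end of the path. At this level of theory the barrier of the cyano member lies 6.8 kcal/mol above that of the hydrogen member. On the direction, the forecast that the cyano member would have the lower barrier does not hold: the barrier for the hydrogen member, 67.2 kcal/mol, is lower than that for the cyano member, 74.0 kcal/mol. On the size of the gap, the forecast of 2.0 kcal/mol for the gap by which the cyano member would lie below the other came out 8.8 kcal/mol too large.

Next come the two transition states, where by bond order is meant the Wiberg bond order in the IAO basis, at B3LYP-D3(BJ)/def2-SVP. The group stands on C9. C9-H5 is the bond to ask about at the start. For the cyano member the calculation gives that C9-H5 has made 59% of its change in bond order at the transition state of the cyano member, and for its partner bond C5-H5 has made 63% of its change in bond order; by this count at the transition state of the cyano member, C5-H5 and C9-H5 are about equally far along. For the hydrogen member the calculation gives that C9-H5 has made 56% of its change in bond order at the transition state of the hydrogen member and that C5-H5 has made 60% of its change in bond order. Set side by side at this level, the two members are about the same in the mean share of their change in bond order that the two forming and breaking bonds have made, the share of its change in bond order that C9-H5 has made, the share of its change in bond order that C5-H5 has made and the synchronicity, all at the transition state. As to the place on the path, the calculation finds that the transition state of the cyano member is late, whereas the transition state of the hydrogen member is central.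

There remains the question of where each step ends. At this level the reaction energy in electronic energy between the minima at the two ends of the path at ωB97M-V/def2-TZVP//B3LYP-D3(BJ)/def2-SVP in the gas phase for the hydrogen member, 56.1 kcal/mol, is lower than that for the cyano member, 63.2 kcal/mol. Does the reaction energy go along with the barrier here? In this pair the lower barrier at ωB97M-V/def2-TZVP goes with the lower reaction energy between the minima at the two ends of the path.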